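`C[C@:6]1(C2CCC2)[CH2:3][O:7][C:5]1=O>>C[C:6](C1CCC1)=[C:5]=O.[CH2:3]=[O:7]`

`C[C@:6]1(c2ccncc2)[CH2:3][O:7][C:5]1=O>>C[C:6](c1ccncc1)=[C:5]=O.[CH2:3]=[O:7]`

Taken from left to right as drawn, the one reaction is a [2+2] cycloreversion of a beta-lactone to a ketene and a carbonyl compound and so is the other.

The single change between the two drawings is the group on C6: a cyclobutyl ring in the cyclobutyl member, a 4-pyridyl ring in the 4-pyridyl member. Now both members at once. Left-hand side: one molecule, a four-membered ring made of C6, C3, O7 and C5, with a carbonyl oxygen outside the ring on C5. Right-hand side: two molecules, a ketene built on C6 and C5 with that carbonyl oxygen at its end, and formaldehyde, made of C3 and O7. C6-C3 breaks. O7-C5 breaks. C6-C5 rises to a double bond. C3-O7 rises to a double bond. No two atoms that are apart on the left-hand side are joined on the right-hand side. The changed group is bonded directly to C6, an atom whose bonds change, on both sides. On the left-hand side C6 is the ring atom bonded to C3 and C5; on the right-hand side it is the ketene carbon double-bonded to C5. The group ends up in the ketene, and the formaldehyde is the same molecule for both members. In the 4-pyridyl member the ring nitrogen stands across the ring from the carbon bonded to C6.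

The reaction energies compared are electronic ones, from the single level B3LYP-D3(BJ)/def2-SVP; reaction energies are ranked with their signs, the more negative being the lower, and not ranked at 1.0 kcal/mol or less apart; structures are not part of the comparison: reactants and products are the gas-phase ones in both media; one definition serves both members: right-hand side less left-hand side, taken between the separate, relaxed molecules of the two sides.

The reaction energies in the gas phase are 40.0 kcal/mol (the cyclobutyl member) and 33.9 kcal/mol (the 4-pyridyl member): a difference of 6.1 kcal/mol, and the 4-pyridyl member lies lower.

In a conductor-like polarizable continuum model of acetonitrile, 40.6 kcal/mol is computed as the reaction energy of the cyclobutyl member, 34.0 kcal/mol as that of the 4-pyridyl member: the 4-pyridyl member is lower in reaction energy by 6.6 kcal/mol.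

The difference, the 4-pyridyl member's reaction energy less the cyclobutyl member's, is what a formal exchange would cost or give: the 4-pyridyl member's reaction forwards together with the cyclobutyl member's backwards.

From the gas phase to the conductor-like model of acetonitrile, +0.6 kcal/mol is the shift of the cyclobutyl member's reaction energy and +0.1 kcal/mol that of the 4-pyridyl member's; the difference reads -6.1 kcal/mol in the gas phase and -6.6 kcal/mol in the conductor-like model of acetonitrile and so changes by 0.5 kcal/mol.

From 138 reactions of this class 170 pairs were formed and counted: a pair's difference changes by a median of 0.5 kcal/mol, against 0.4 kcal/mol for a reaction energy alone, both as sizes; in eight pairs out of ten the change is 1.0 kcal/mol or less; for the 136 pairs that can be ranked in the gas phase, the ranking in the conductor-like model of acetonitrile is the same in 129, reversed in none and too close to call in 7; this pair was itself counted.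

For a pair of the class that was not counted, no correction is applied: the difference in the gas phase is taken over in the conductor-like model of acetonitrile, and eight times out of ten that misses by 1.0 kcal/mol or less; in 129 of the 136 ranked pairs the lower member stays the same; for a single reaction energy the median shift, 0.4 kcal/mol, is not above the 0.5 kcal/mol by which a difference changes; what is measured is the change of medium, not the error of the continuum model.

In this pair the difference changes by 0.5 kcal/mol, within the rule's 1.0 kcal/mol; and the 4-pyridyl member keeps the lower reaction energy from the gas phase to the conductor-like model of acetonitrile.

How often such an estimate holds was counted on some computed cases of the class; for further cases it may hold less often.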